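What can be read off the drawing before any number is asked for? The 3-furyl member reacts as `CC(=O)[CH:3]=[N+:1]=[N-:8].c1cc(C[C:7]#[CH:5])co1>>CC(=O)[C@@H:3]1[N:1]=[N:8][C:7](Cc2ccoc2)=[CH:5]1`. In the diazo partner `CC(=O)[CH:3]=[N+:1]=[N-:8]` an acetyl group sits on C3 itself, and C3 is a reacting atom. The alkyne `[CH:5]#[C:7]Cc1ccoc1` has a hydrogen on C5 and a methylene group on C7, and the 3-furyl ring stands on that methylene. Two bonds form, C3-C5 and N8-C7, and a ring of five atoms closes in the product `CC(=O)[C@H:3]1[CH:5]=[C:7](Cc2ccoc2)[N:8]=[N:1]1`. The second member is the same reaction with one group exchanged: its alkyne is `[CH:5]#[C:7]CC(=O)OCC`, with an ethoxycarbonyl group on the methylene. The diazo partner stays as it is. The change sits on no atom that forms a bond, but on a neighbour of one: a saturated carbon stands between the varied group and C7.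

How much can a change at that distance do? The forecaster reasoned that neither group could conjugate with the triple bond. It reasoned that the ester group would pull weakly through the methylene and make the alkyne a marginally better partner for C3. The forecaster thought that the furan ring might make up part of that through contacts with the approaching dipole. The intervening methylene should weaken both effects. The forecaster concluded that the two barriers would fall very close together, with the ethoxycarbonyl member expected to be marginally favoured.

Unless the sentence names something else, read every energy as electronic energy at ωB97M-V/def2-TZVP on geometries from B3LYP-D3(BJ)/def2-SVP in the gas phase and every barrier as measured from the separated molecules. The blind forecast that the two barriers would come out about the same does not hold: the barrier in electronic energy above the separated molecules at ωB97M-V/def2-TZVP//B3LYP-D3(BJ)/def2-SVP in the gas phase for the ethoxycarbonyl member, 15.4 kcal/mol, is lower than that for the 3-furyl member, 17.0 kcal/mol. As for the size, the blind forecast of 0.6 kcal/mol for the gap between the two barriers in electronic energy above the separated molecules at ωB97M-V/def2-TZVP//B3LYP-D3(BJ)/def2-SVP in the gas phase came out 1.0 kcal/mol too small. Stated from the 3-furyl side, the barrier in electronic energy above the separated molecules at ωB97M-V/def2-TZVP//B3LYP-D3(BJ)/def2-SVP in the gas phase of the 3-furyl member lies 1.6 kcal/mol above that of the ethoxycarbonyl member.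

What has to be known next is the geometry at each transition state. How long is N8-C7, the forming bond that ends on C7, in each member? How long is C3-C5, at the other end of the alkyne? By bond order is meant the Wiberg bond order in the IAO basis, by charge the IAO charge, at B3LYP-D3(BJ)/def2-SVP. And what charge sits on C3, N8, C5 and C7? The two members are about the same in the C3-C5 distance, the N8-C7 distance, the charge on C3, the charge on N8, the charge on C5 and the charge on C7, all at the transition state.

How far along the path does that point lie? The transition state is early in both members.

Where does each step end? The ethoxycarbonyl member comes to a reaction energy for the ethoxycarbonyl member of -52.3 kcal/mol in electronic energy between the separate, relaxed molecules of the two sides at ωB97M-V/def2-TZVP//B3LYP-D3(BJ)/def2-SVP in the gas phase. The 3-furyl member comes to a reaction energy for the 3-furyl member of -51.3 kcal/mol in electronic energy between the separate, relaxed molecules of the two sides at ωB97M-V/def2-TZVP//B3LYP-D3(BJ)/def2-SVP in the gas phase.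

One check remains: what do the barriers look like at the level that supplied the geometries? The barrier in electronic energy above the separated molecules at B3LYP-D3(BJ)/def2-SVP in the gas phase for the ethoxycarbonyl member, 11.2 kcal/mol, is lower than that for the 3-furyl member, 13.3 kcal/mol.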